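`CC[C:2]#[N+:9][O-:3].O=C/[CH:4]=[CH:7]/C(F)(F)F`

An ethyl group sits on C2, a formyl group on C4 and a trifluoromethyl group on C7 in the reaction `CC[C:2]#[N+:9][O-:3].O=C/[CH:4]=[CH:7]/C(F)(F)F>>CC[C:2]1=[N:9][O:3][C@H:7](C(F)(F)F)[C@H:4]1C=O`. The step drawn here, read from left to right, is a 1,3-dipolar cycloaddition of a nitrile oxide to an alkene. The nitrile oxide `CC[C:2]#[N+:9][O-:3]` contains the three-atom unit C2, N9, O3: C2 is triply bonded to N9, and O3 is singly bonded to N9. N9 carries a formal positive charge and O3 a formal negative charge. The ethyl group on C2 is the one substituent of this unit; N9 and O3 carry none. The alkene `O=C/[CH:4]=[CH:7]/C(F)(F)F` has its double bond between C4 and C7, and each of these two carbons bears one hydrogen and one substituent. The carbonyl carbon of the formyl group is bonded directly to C4, and the carbon that holds the three fluorines is bonded directly to C7. The two groups are drawn on opposite sides of the double bond, a trans alkene. The drawn pairing of the ends joins C2 to C4 and O3 to C7. The C2-C4 bond forms, and the O3-C7 bond forms. C2-N9 drops from a triple to a double bond, and C4-C7 drops to a single bond. The formal charges on N9 and O3 are gone. The product `CC[C:2]1=[N:9][O:3][C@H:7](C(F)(F)F)[C@H:4]1C=O` holds a new five-membered ring with a nitrogen and an oxygen as neighbours. In it C2 bears the ethyl group and a double bond to N9, C4 bears the formyl group and a hydrogen, and C7 bears the trifluoromethyl group and a hydrogen; C4 and C7 are drawn as stereocentres. Counted from the separated molecules: electronic energies, gas phase, geometries from B3LYP-D3(BJ)/def2-SVP throughout. This step's barrier reads 2.8 kcal/mol at B3LYP-D3(BJ)/def2-SVP and 6.6 kcal/mol at B3LYP-D3(BJ)/def2-TZVP, a move by +3.8 kcal/mol. The class's own record, 1,453 steps computed alike: a median move of +2.9 kcal/mol, eight of ten from +2.1 kcal/mol to +4.0 kcal/mol: this step lies inside that span. Add the class's median to a barrier at B3LYP-D3(BJ)/def2-SVP: in eight of ten or more of these steps the sum lay within 1.1 kcal/mol of the barrier at B3LYP-D3(BJ)/def2-TZVP; on a next step of the class allow for as much. This step's own sum, 5.7 kcal/mol, misses its barrier at B3LYP-D3(BJ)/def2-TZVP by 0.9 kcal/mol: within the allowance.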